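I read the drawing before anything else: `C1CC1[S-:3].Cc1ccc([S:2][S:1]C)cc1>>C[S:1][S:3]C1CC1.Cc1ccc([S-:2])cc1`. The anion is a sulfur on a ring, and that ring has three carbon atoms. S3 holds the negative charge. In the neutral partner two sulfurs are bonded to each other. S1 carries a methyl group. S2 sits on a benzene ring, and a methyl group stands para to it on that ring.

Now I compare the two sides. On the right S3 is bonded to S1, so S3-S1 forms. On the right S2 is on its own with the negative charge, so S1-S2 breaks. One bond forms and one breaks. The methyl group stays on S1, and the cyclopropyl group stays on S3. The benzene ring stays on S2.

As drawn, from left to right, this step is a thiol-disulfide exchange, in which a thiolate attacks one sulfur of a disulfide and the other sulfur leaves as a thiolate. This calculation treats one thiolate anion and one disulfide in a continuum model of the solvent, with no explicit solvent molecule and with no thiol or added base.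

That gives me the bonds, and now I want the energy. What number do I call the barrier? Does it stay the same when I change the level? What does the medium do to it? Where does the path end?

I fix my terms here. Energies are given in electronic energy at ωB97M-V/def2-TZVP//B3LYP-D3(BJ)/ma-def2-SVP (with p functions on hydrogen) in a conductor-like polarizable continuum model of water and a barrier is counted from the complex of the two partners, unless something else is named; the geometries were optimised in that medium too. For this saddle point the calculation finds a 9.2 kcal/mol barrier at ωB97M-V/def2-TZVP//B3LYP-D3(BJ)/ma-def2-SVP (with p functions on hydrogen) in a conductor-like polarizable continuum model of water, in electronic energy, above the complex of the two partners.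

I keep the structures and change only the method that prices them. Level after level on the same structures (the saddle point and the minima on both sides, from B3LYP-D3(BJ)/ma-def2-SVP (with p functions on hydrogen)), the barrier in electronic energy above the complex of the two partners in a conductor-like polarizable continuum model of water reads 2.0 kcal/mol at B3LYP-D3(BJ)/ma-def2-SVP (with p functions on hydrogen), 8.1 kcal/mol at M06-2X/def2-TZVP, 10.2 kcal/mol at ωB97X-D/def2-TZVP and 9.2 kcal/mol at ωB97M-V/def2-TZVP.

Now the medium, the last thing I vary. I take the three continuum settings one at a time. For the first one, the barrier, counted from the complex of the two partners, rises by 9.9 kcal/mol on the way from the gas phase into a conductor-like polarizable continuum model of dichloromethane, at B3LYP-D3(BJ)/ma-def2-SVP (with p functions on hydrogen), both on the geometries optimised in a conductor-like polarizable continuum model of water, in electronic energy. For the second one, the barrier, counted from the complex of the two partners, rises by 11.1 kcal/mol on the way from the gas phase into a conductor-like polarizable continuum model of acetonitrile, at B3LYP-D3(BJ)/ma-def2-SVP (with p functions on hydrogen), both on the geometries optimised in a conductor-like polarizable continuum model of water, in electronic energy. For the third one, the barrier, counted from the complex of the two partners, rises by 11.3 kcal/mol on the way from the gas phase into a conductor-like polarizable continuum model of water, at B3LYP-D3(BJ)/ma-def2-SVP (with p functions on hydrogen), both on the geometries optimised in a conductor-like polarizable continuum model of water, in electronic energy.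

What remains is the other end of the path, where S3 is bonded to S1 and S2 holds the negative charge. The step has a reaction energy of -8.8 kcal/mol at B3LYP-D3(BJ)/ma-def2-SVP (with p functions on hydrogen) in a conductor-like polarizable continuum model of water, in electronic energy, between the minima at the two ends of the path. It also has a reaction energy of -9.4 kcal/mol at ωB97M-V/def2-TZVP//B3LYP-D3(BJ)/ma-def2-SVP (with p functions on hydrogen) in a conductor-like polarizable continuum model of water, in electronic energy, between the minima at the two ends of the path.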